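Which bonds have to be made and broken in `CC(=O)[CH:8]=[N+:3]=[N-:2].CCOC(=O)C[C:1]#[CH:4]>>CCOC(=O)C[C:1]1=[CH:4][N:2]=[N:3][C@H:8]1C(C)=O`?

Start with the bonds that are new on the product side: C8-C1 forms and N2-C4 forms. As drawn, from left to right, this step is a 1,3-dipolar cycloaddition of a diazo compound to an alkyne.

Now take the left side one molecule at a time. The diazo compound `CC(=O)[CH:8]=[N+:3]=[N-:2]` has the chain C8, N3, N2, with a formal positive charge on N3 and a formal negative charge on N2. C8 bears one hydrogen and an acetyl group. The alkyne `CCOC(=O)C[C:1]#[CH:4]` has the triple bond C1-C4. C4 is the terminal carbon and bears one hydrogen, while C1 bears a methylene group that leads to the ethyl ester.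

No bond is gone outright on the product side. C8-N3 drops to a single bond, and the triple bond C1-C4 is a double bond on the product side. The product `CCOC(=O)C[C:1]1=[CH:4][N:2]=[N:3][C@H:8]1C(C)=O` is a single molecule with no formal charges and a ring of five atoms: C1, C4, N2, N3 and C8. In that ring, C8 is a stereocentre, bonded to N3, C1, its hydrogen and the acetyl group.

Reaction energies are differences between the separate, relaxed molecules of the two sides; electronic energies in the gas phase are used throughout; the two levels differ in how the energy is computed, not in the structures: the geometries are those of B3LYP-D3(BJ)/def2-SVP. From B3LYP-D3(BJ)/def2-SVP to B3LYP-D3(BJ)/def2-TZVP this step's reaction energy goes from -52.1 kcal/mol to -44.8 kcal/mol, a shift of +7.3 kcal/mol. Among the 479 steps counted for this class, the shift has a median of +5.4 kcal/mol, eight of ten from +4.5 kcal/mol to +7.5 kcal/mol; this step is among those counted and lies inside that span. With a further step of this class in hand, add 5.4 kcal/mol to the value at B3LYP-D3(BJ)/def2-SVP, and the result estimates that step's reaction energy at B3LYP-D3(BJ)/def2-TZVP, usually to within 2.1 kcal/mol (how far that span reaches from its median); the margin tells how well the one level can stand in for the other in this class, not how accurate either is. This step by the rule: -52.1 kcal/mol plus 5.4 kcal/mol comes to -46.7 kcal/mol; the value computed at B3LYP-D3(BJ)/def2-TZVP is -44.8 kcal/mol; the difference, 1.9 kcal/mol, is inside the margin.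

How often such an estimate holds was counted on some computed cases of the class; for further cases it may hold less often.

With the geometries unchanged, a better level, ωB97M-V/def2-TZVP, gives this step a reaction energy of -53.2 kcal/mol.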